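Student: From `[H]/[N:1]=[C:2](\[O:5]C)[C:6](N)=[C:9](C)C`, which bonds change in each of the two rearrangements, and how high is each barrier?

Begin with what the drawing shows. With labels the reactant is `[H]/N=[C:2](\[O:5]C)[C:6](N)=[C:9](C)C`. C2 carries the imine nitrogen N1 by a double bond and the methoxy oxygen O5 by a single bond. C2 is joined to C6, which bears an amino group. C6 is doubly bonded to C9, and C9 bears two methyl groups. Four atoms in a row, N1, C2, C6 and C9, hold two double bonds with a single bond between them.

Channel 2 is `[H]/N=[C:2](\[O:5]C)[C:6](N)=[C:9](C)C>>C[O:5][C:9](C)(C)[C:6](N)=[C:2]=N`. Here C9-O5 forms and C2-O5 breaks, so the methoxy group sits on C9 in the product. C6-C9 drops to a single bond, and C2-C6 rises to a double bond. The product `C[O:5][C:9](C)(C)[C:6](N)=[C:2]=N` is an open chain with two cumulated double bonds at C2. The reacting atoms O5, C2, C6 and C9 make a ring of four at the saddle point.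

Channel 1 is `[H]/[N:1]=[C:2](\OC)[C:6](N)=[C:9](C)C>>CO[C:2]12[NH:1][C:6]1(N)[C:9]2(C)C`. Here C2-C9 forms and C6-N1 forms, while C6-C9 drops to a single bond and C2-N1 drops to a single bond. The product `CO[C:2]12[NH:1][C:6]1(N)[C:9]2(C)C` consists of two three-membered rings that share the edge between C2 and C6. Again four reacting atoms make the ring at the saddle point, this time N1, C2, C6 and C9.

What would one expect from the drawings alone? A forecaster who saw only the structures reasoned that neither rearrangement would be cheap, since both need a four-membered arrangement. For channel 1 it reasoned that the saddle point would inherit a good part of the penalty of the small fused cage. It thought that the amino and methoxy groups would stabilise the open reactant by donation and would give nothing back to the cage. For channel 2 the forecaster pictured the lone pairs of the oxygen bridging both carbon termini. It expected the amino group to push electron density toward C2 and so help the oxygen to leave, a premise that is probably mistaken, since in the reactant this group donates toward C9 rather than C2. It also expected the product to be open and relaxed. The forecaster expected that channel 2 would have the lower barrier.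

Now the saddle points themselves. A word on the measure of progress: bond orders are Wiberg bond orders in the IAO basis, at B3LYP-D3(BJ)/def2-SVP on the data set's geometries. In channel 2 the calculation gives C9-O5 at 1.95 Å and C2-O5 at 1.81 Å at the transition state of channel 2. On the share of change for each: C9-O5 has made 46% of its change in bond order, and C2-O5 has made 56% of its change in bond order. In channel 1 the calculation gives C2-C9 at 1.72 Å and C6-N1 at 2.23 Å at the transition state of channel 1. There C2-C9 has made 75% of its change in bond order, and C6-N1 has made 33% of its change in bond order. On these two new bonds: at the transition state of channel 1, C6-N1 is less advanced than C2-C9. On the position of the saddle points: the transition state is central in both channels.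

Next the energies, with a convention to fix: unless something else is named, an energy here is an electronic energy at B3LYP-D3/TZVP in the gas phase, and a barrier is counted from the reactant as the data set optimised it on its own. The energies are the RGD1 data set's own, at B3LYP-D3/TZVP; the set assigned each saddle point to its reaction with a trained classifier and reports no path followed from any of them at a DFT level; bond orders and charges are ours, at B3LYP-D3(BJ)/def2-SVP on the data set's geometries. For the two product sides the calculation finds that the reaction energy in electronic energy at B3LYP-D3/TZVP in the gas phase (between the molecules of the two sides, each as the data set optimised it on its own) on channel 1, 66.2 kcal/mol, is higher than that on channel 2, 22.5 kcal/mol. On the two barriers: the blind forecast that channel 2 would have the lower barrier holds: the barrier in electronic energy at B3LYP-D3/TZVP in the gas phase (above the reactant as the data set optimised it on its own) on channel 2, 68.7 kcal/mol, is lower than that on channel 1, 80.1 kcal/mol. The calculation finds that the barrier in electronic energy at B3LYP-D3/TZVP in the gas phase (above the reactant as the data set optimised it on its own) of channel 2 lies 11.4 kcal/mol below that of channel 1. By these numbers channel 2 is favoured over channel 1, of the channels that the data set holds from this reactant. On the size of the gap: the blind forecast of 12.0 kcal/mol for the gap by which channel 2 would lie below the other, both barriers taken in electronic energy at B3LYP-D3/TZVP in the gas phase (above the reactant as the data set optimised it on its own), came out 0.6 kcal/mol too large, which counts as a hit.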